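`CC[B:2](CC)[C@H:3]1[CH:1]=[CH:9][CH:8]=[C:7]1Br`

Which groups stand at the reacting atoms? The ring holds five carbons: C3, C1, C9, C8 and C7. In every member C3 is the one saturated ring carbon, and it bears a hydrogen and the boron, B2. That boron has three bonds: two to ethyl groups and one to the ring. C3 has two ring neighbours. One is C1, which bears a hydrogen and is doubly bonded to C9. The other is C7, which bears the group that varies and is doubly bonded to C8.

What happens to this ring? The bromo member, as drawn, is `CC[B:2](CC)[C@H:3]1[CH:1]=[CH:9][CH:8]=[C:7]1Br>>CC[B:2](CC)[C@@H:1]1[CH:3]=[C:7](Br)[CH:8]=[CH:9]1`. The boron moves to the neighbouring ring carbon: B2-C1 forms and B2-C3 breaks. In the same step C3-C7 rises to a double bond and C9-C8 rises to a double bond, while C1-C9 drops to a single bond and C8-C7 drops to a single bond. The two ethyl groups stay on the boron throughout. The ring size stays at five, and the product is the isomer `CCB(CC)[C@H]1C=CC(Br)=C1`.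

What differs from member to member? Beside the bromo ring stand the difluoromethyl ring `CC[B:2](CC)[C@H:3]1[CH:1]=[CH:9][CH:8]=[C:7]1C(F)F`, the trifluoromethyl ring `CC[B:2](CC)[C@H:3]1[CH:1]=[CH:9][CH:8]=[C:7]1C(F)(F)F` and the methoxy ring `CC[B:2](CC)[C@@H:3]1[CH:1]=[CH:9][CH:8]=[C:7]1OC`. In all four the group sits on C7, directly bonded to C3, the carbon that gives up the boron. By way of C3, that group stands two bonds from C1, the carbon that takes the boron up. C7 has a double bond in both drawings: to C8 in the reactant and to C3 in the product.

How do the groups sort as drawn? The difluoromethyl and trifluoromethyl groups reach C7 through a carbon that bears fluorine. That carbon has two fluorines and a hydrogen in the first case and three fluorines in the second. The other two groups reach C7 through a heteroatom: the bromo group is a single bromine, and the methoxy group joins through oxygen, with a methyl on the far side.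

What should the group do to the barrier? The forecaster pictured the boron bridging C1 and C3 at the transition state. It reasoned that the ring would then take on the character of an anion. The forecaster argued that a group pulling density out of the ring should ease that transition state, and that a group pushing density in should make it harder to reach. The forecaster thought that a larger group on C7 would raise the reactant against the transition state, since the boron would move away from that group. The trifluoromethyl group should pull hardest and take up the most room, and it should have the lowest barrier. The difluoromethyl group should come next because it should be somewhat weaker on both counts. The bromo group should come third because it should pull density out and give some back through its lone pairs, and it should take up less room. The methoxy group should have the highest barrier because it should push density into the diene and should take up little room.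

How high are the barriers? Here the level is ωB97M-V/def2-TZVP//B3LYP-D3(BJ)/def2-SVP in the gas phase, energies are told in electronic energy and a barrier is measured from the reactant at its lowest located minimum, save where something else is named. The blind forecast that the barriers would rise in the order the trifluoromethyl member, the difluoromethyl member, the bromo member and the methoxy member does not hold: in rising order of the barrier in electronic energy above the reactant at its lowest located minimum at ωB97M-V/def2-TZVP//B3LYP-D3(BJ)/def2-SVP in the gas phase: the methoxy member, 2.6 kcal/mol; the bromo member, 4.4 kcal/mol; the trifluoromethyl member, 5.7 kcal/mol, and the difluoromethyl member, 6.1 kcal/mol, about the same. The four rings span a range of 3.5 kcal/mol between the lowest and the highest value of the barrier in electronic energy above the reactant at its lowest located minimum at ωB97M-V/def2-TZVP//B3LYP-D3(BJ)/def2-SVP in the gas phase in the series.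

The calculation holds a second set of barriers. It opens with a 4.9 kcal/mol barrier in electronic energy above the reactant at its lowest located minimum at B3LYP-D3(BJ)/def2-SVP in the gas phase for the bromo member. Beside it stands a 7.6 kcal/mol barrier in electronic energy above the reactant at its lowest located minimum at B3LYP-D3(BJ)/def2-SVP in the gas phase for the difluoromethyl member. Next comes a 6.9 kcal/mol barrier in electronic energy above the reactant at its lowest located minimum at B3LYP-D3(BJ)/def2-SVP in the gas phase for the trifluoromethyl member. The set also has a 2.9 kcal/mol barrier in electronic energy above the reactant at its lowest located minimum at B3LYP-D3(BJ)/def2-SVP in the gas phase for the methoxy member. Across that set the four rings span a range of 4.7 kcal/mol between the lowest and the highest value of the barrier in electronic energy above the reactant at its lowest located minimum at B3LYP-D3(BJ)/def2-SVP in the gas phase in the series.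

Which other quantity changes along with the barrier? Take the energy of the whole shift, from the ring with boron on C3 to the ring with boron on C1. In rising order of the reaction energy in electronic energy between the reactant and the product, each at its lowest located minimum at ωB97M-V/def2-TZVP//B3LYP-D3(BJ)/def2-SVP in the gas phase: the methoxy member, 0.6 kcal/mol, and the trifluoromethyl member, 0.7 kcal/mol, and the bromo member, 1.0 kcal/mol, and the difluoromethyl member, 1.6 kcal/mol, about the same.

How far has the shift come at the transition state? The bond orders are of Wiberg's kind, in the IAO basis and the charges are IAO charges, at B3LYP-D3(BJ)/def2-SVP. In rising order of the mean share of their change in bond order that the forming and breaking bonds have made at the transition state: the methoxy member, 36%; the bromo member, 52%, and the difluoromethyl member, 54%, and the trifluoromethyl member, 54%, about the same. Each member can then be placed on its path. The transition state of the methoxy member is early. The transition state of the bromo member is central, the transition state of the difluoromethyl member is central, and the transition state of the trifluoromethyl member is central.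

How evenly do the two boron bonds change? In rising order of the synchronicity at the transition state: the methoxy member, 0.78; the bromo member, 0.91, and the difluoromethyl member, 0.92, and the trifluoromethyl member, 0.93, about the same. Looking at the pair directly, at the transition state of the methoxy member, B2-C3 is less advanced than B2-C1.

What does the bond that breaks look like at that point? In rising order of the length of B2-C3 at the transition state: the methoxy member, 1.68 Å; the bromo member, 1.79 Å, and the difluoromethyl member, 1.80 Å, and the trifluoromethyl member, 1.82 Å, about the same.

Where does the charge sit? Take the boron to begin with. In rising order of the charge on B2 at the transition state: the methoxy member, 0.23 e; the bromo member, 0.28 e, and the difluoromethyl member, 0.29 e, and the trifluoromethyl member, 0.29 e, about the same. The carbon that gives up the boron comes next. In rising order of the charge on C3 at the transition state: the methoxy member, -0.25 e; the bromo member, -0.20 e, and the difluoromethyl member, -0.19 e, and the trifluoromethyl member, -0.18 e, about the same. The carbon that takes the boron up remains. The calculation places there a charge of -0.19 e on C1 at the transition state of the bromo member and a charge of -0.18 e on C1 at the transition state of the difluoromethyl member. It also places there a charge of -0.18 e on C1 at the transition state of the trifluoromethyl member and a charge of -0.20 e on C1 at the transition state of the methoxy member.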